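Question: the azide `COC[N:5]=[N+:8]=[N-:4]` and the alkyne `Fc1cccc([C:3]#[CH:2])c1` can join to a ring in two orientations; which bonds does each orientation make, what barrier does each path have, and in what do the two transition states differ?

Answer. Both paths begin from these same two molecules, and they differ in which end of the azide meets which end of the alkyne. In the azide, N5 carries the methoxymethyl group, N8 is the middle nitrogen and N4 is the terminal nitrogen. In the alkyne, C3 carries the fluorophenyl group and C2 carries a hydrogen.

One path, the substituted carbon at terminal nitrogen path, is drawn as `COC[N:5]=[N+:8]=[N-:4].Fc1cccc([C:3]#[CH:2])c1>>COC[n:5]1[n:8][n:4][c:3](-c2cccc(F)c2)[cH:2]1`. Here N5-C2 forms and N4-C3 forms. Its rival, the substituted carbon at substituted nitrogen path, is drawn as `COC[N:5]=[N+:8]=[N-:4].Fc1cccc([C:3]#[CH:2])c1>>COC[n:5]1[n:8][n:4][cH:2][c:3]1-c1cccc(F)c1`. Here N5-C3 forms and N4-C2 forms. Each path makes two new bonds and closes a five-membered ring of three nitrogens and two carbons. The chain of N5, N8 and N4 stays intact in both products, N8 takes part in neither new bond, and C2 stays bonded to C3. The products differ in where the two groups stand. In `COC[n:5]1[cH:2][c:3](-c2cccc(F)c2)[n:4][n:8]1`, C2 links N5 and C3 in the ring, whereas in `COC[n:5]1[n:8][n:4][cH:2][c:3]1-c1cccc(F)c1`, N5 and C3 are directly bonded.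

Three things are open. How far have the new bonds come at each transition state? What barrier does each path have? Which of the two paths does the calculation favour?

Begin with the bonds. Charges are IAO charges and bond orders are Wiberg bond orders in the IAO basis, at B3LYP-D3(BJ)/def2-SVP. The new bonds of each orientation can be taken one at a time. N5-C2 stands at 24% of its change in bond order at the transition state of the substituted carbon at terminal nitrogen path, and N4-C3 stands at 20% of its change in bond order. For the rival orientation, N5-C3 stands at 20% of its change in bond order at the transition state of the substituted carbon at substituted nitrogen path, and N4-C2 stands at 24% of its change in bond order.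

The two heights come next. Unless something else is named, barriers are counted from the separated molecules and given in electronic energy, in the gas phase, at ωB97M-V/def2-TZVP//B3LYP-D3(BJ)/def2-SVP. In the calculation, going from the substituted carbon at terminal nitrogen path to the substituted carbon at substituted nitrogen path lowers the barrier in electronic energy above the separated molecules at ωB97M-V/def2-TZVP//B3LYP-D3(BJ)/def2-SVP in the gas phase by 2.3 kcal/mol, from 20.0 kcal/mol to 17.7 kcal/mol. The substituted carbon at substituted nitrogen path is favoured over the substituted carbon at terminal nitrogen path, of the paths computed.

In what, then, do the two transition states differ? Start with their place on the path: the transition state is early in both paths. Within each transition state, is one new bond further along than the other? N5-C2 and N4-C3 are about equally far along at the transition state of the substituted carbon at terminal nitrogen path, and at the transition state of the substituted carbon at substituted nitrogen path, N4-C2 and N5-C3 are about equally far along.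

What do the charges on the two end nitrogens of the azide show? The two paths are about the same in the charge on N5 and the charge on N4, all at the transition state.

And the two carbons of the alkyne? The calculation places -0.19 e on C2 at the transition state of the substituted carbon at terminal nitrogen path and -0.05 e on C3. The rival orientation carries -0.21 e on C2 at the transition state of the substituted carbon at substituted nitrogen path and -0.02 e on C3.

What of the two ring products? The reaction energy in electronic energy between the separate, relaxed molecules of the two sides at ωB97M-V/def2-TZVP//B3LYP-D3(BJ)/def2-SVP in the gas phase on the substituted carbon at terminal nitrogen path, -75.4 kcal/mol, and that on the substituted carbon at substituted nitrogen path, -74.9 kcal/mol, are about the same.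

A final comparison takes up the barriers again: the barrier in electronic energy above the separated molecules at B3LYP-D3(BJ)/def2-SVP in the gas phase on the substituted carbon at terminal nitrogen path, 14.4 kcal/mol, is higher than that on the substituted carbon at substituted nitrogen path, 11.9 kcal/mol.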